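On the left stands `C1CC1[N+:1](=[CH2:4])[O-:7]`. N1 carries a cyclopropyl ring and a positive charge, O7 on it carries a negative charge, and a methylene end, C4, is joined to N1 by a double bond. Its partner is `COC[C:5]#[C:6]C`, with a methyl group on C6, a methoxymethyl group on C5 and a triple bond between those two carbons. On the right stands `COC[C:5]1=[C:6](C)[CH2:4][N:1](C2CC2)[O:7]1`. Reading the two sides against each other, C4-C6 forms and O7-C5 forms, which closes a five-membered ring in the product. C4-N1 drops to a single bond, and C6-C5 is drawn as a double bond on the product side. The cyclopropyl ring stays on N1, and the methyl and methoxymethyl groups stay on their carbons. So the methyl-bearing carbon ends up bonded to the old methylene carbon, and the carbon with the methoxymethyl group ends up bonded to oxygen.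

The step drawn here, read from left to right, is a 1,3-dipolar cycloaddition of a nitrone to an alkyne.

At the saddle point the reacting atoms form a ring of five atoms. That saddle point and the minima on both sides were optimised at B3LYP-D3(BJ)/def2-SVP, and every other level named below is a single point on those structures. Anyone planning around this reaction will ask two things. How high is the barrier for this pair, and how much energy does the step give off? And how far does each of those numbers move from one level to the next?

The level is B3LYP-D3(BJ)/def2-SVP in the gas phase, the energies are given in electronic energy and a barrier is counted from the separated molecules, unless something else is named. For this pair the climb comes to a 9.3 kcal/mol barrier at B3LYP-D3(BJ)/def2-SVP in the gas phase, in electronic energy, above the separated molecules. The whole step carries a reaction energy of -48.9 kcal/mol at B3LYP-D3(BJ)/def2-SVP in the gas phase, in electronic energy, between the separate, relaxed molecules of the two sides. Those two figures are the reference for everything that comes next.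

The first change is of functional alone, with the basis set kept. That change brings an 8.1 kcal/mol barrier at PBE0-D3(BJ)/def2-SVP//B3LYP-D3(BJ)/def2-SVP in the gas phase, in electronic energy, above the separated molecules. With B3LYP-D3(BJ)/def2-SVP as the reference, PBE0-D3(BJ)/def2-SVP//B3LYP-D3(BJ)/def2-SVP gives a barrier, counted from the separated molecules, that is 1.2 kcal/mol lower, in electronic energy in the gas phase. For the whole step, this pair has a reaction energy of -56.0 kcal/mol at PBE0-D3(BJ)/def2-SVP//B3LYP-D3(BJ)/def2-SVP in the gas phase, in electronic energy, between the separate, relaxed molecules of the two sides.

Now that functional stays and the basis set changes. What does this pair show then? The climb stands at an 11.8 kcal/mol barrier at PBE0-D3(BJ)/def2-TZVP//B3LYP-D3(BJ)/def2-SVP in the gas phase, in electronic energy, above the separated molecules. With B3LYP-D3(BJ)/def2-SVP as the reference, PBE0-D3(BJ)/def2-TZVP//B3LYP-D3(BJ)/def2-SVP gives a barrier, counted from the separated molecules, that is 2.5 kcal/mol higher, in electronic energy in the gas phase. The step as a whole comes with a reaction energy of -50.7 kcal/mol at PBE0-D3(BJ)/def2-TZVP//B3LYP-D3(BJ)/def2-SVP in the gas phase, in electronic energy, between the separate, relaxed molecules of the two sides.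

A third functional enters with two basis sets, and the first of them gives a 14.4 kcal/mol barrier at ωB97X-D/6-311+G(d,p)//B3LYP-D3(BJ)/def2-SVP in the gas phase, in electronic energy, above the separated molecules. With B3LYP-D3(BJ)/def2-SVP as the reference, ωB97X-D/6-311+G(d,p)//B3LYP-D3(BJ)/def2-SVP gives a barrier, counted from the separated molecules, that is 5.1 kcal/mol higher, in electronic energy in the gas phase. Its figure for the whole step is a reaction energy of -49.0 kcal/mol at ωB97X-D/6-311+G(d,p)//B3LYP-D3(BJ)/def2-SVP in the gas phase, in electronic energy, between the separate, relaxed molecules of the two sides.

The second basis set with that functional gives a 16.1 kcal/mol barrier at ωB97X-D/def2-TZVP//B3LYP-D3(BJ)/def2-SVP in the gas phase, in electronic energy, above the separated molecules. With B3LYP-D3(BJ)/def2-SVP as the reference, ωB97X-D/def2-TZVP//B3LYP-D3(BJ)/def2-SVP gives a barrier, counted from the separated molecules, that is 6.8 kcal/mol higher, in electronic energy in the gas phase. The whole step here stands at a reaction energy of -48.1 kcal/mol at ωB97X-D/def2-TZVP//B3LYP-D3(BJ)/def2-SVP in the gas phase, in electronic energy, between the separate, relaxed molecules of the two sides.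

One more functional remains, with one basis set, and the climb there is a 15.7 kcal/mol barrier at M06-2X/def2-TZVP//B3LYP-D3(BJ)/def2-SVP in the gas phase, in electronic energy, above the separated molecules. With B3LYP-D3(BJ)/def2-SVP as the reference, M06-2X/def2-TZVP//B3LYP-D3(BJ)/def2-SVP gives a barrier, counted from the separated molecules, that is 6.4 kcal/mol higher, in electronic energy in the gas phase. For the whole step, the calculation has a reaction energy of -46.6 kcal/mol at M06-2X/def2-TZVP//B3LYP-D3(BJ)/def2-SVP in the gas phase, in electronic energy, between the separate, relaxed molecules of the two sides.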